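`C[B:5](C)[CH2:8][C:7](C1OCCO1)=[O:3]`

Two methyl groups sit on boron B5, a methylene carbon C8 links B5 to the carbonyl carbon C7, and C7 also carries a five-membered ring with two oxygens: `C[B:5](C)[CH2:8][C:7](C1OCCO1)=[O:3]>>C[B:5](C)[O:3][C:7](C1OCCO1)=[CH2:8]`. As drawn, from left to right, this step is a 1,3-shift of boron from carbon to oxygen in an alpha-boryl ketone.

The reactant is a ketone. O3 is the carbonyl oxygen, doubly bonded to C7, and it has no bond to boron. C7 has two further neighbours: C8 and the ring carbon that stands between the two ring oxygens. That ring carbon bears one hydrogen. The other two ring carbons are methylene groups, joined to each other, and each is bonded to one ring oxygen. No bond of the ring changes in this step. C8 bears two hydrogens, and its other two bonds go to B5 and C7. B5 has three neighbours, all of them carbon: the two methyl carbons and C8. No atom has a formal charge on either side of the arrow.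

The changes lie among B5, C8, C7 and O3. B5-O3 forms and B5-C8 breaks. C8-C7 rises to a double bond and C7-O3 drops to a single bond. The product is a boron enolate. New in it are the bond from boron to oxygen, which gives B5 two methyl carbons and O3 as its three neighbours, and a terminal methylene group, C8, doubly bonded to C7. O3 now links B5 to C7, and C7 still bears the ring.

Both barriers are electronic energies in the gas phase, counted from the reactant at its lowest located minimum, on geometries from B3LYP-D3(BJ)/def2-SVP. Between B3LYP-D3(BJ)/def2-SVP and ωB97M-V/def2-TZVP this step's barrier moves by -1.3 kcal/mol: from 16.1 kcal/mol to 14.8 kcal/mol. Eight of ten of the 50 steps of its class computed alike show a move between -2.9 kcal/mol and -0.8 kcal/mol, with a median of -1.9 kcal/mol: this step lies inside that span. What to allow for on a next step of this class computed alike: 1.1 kcal/mol around the barrier at B3LYP-D3(BJ)/def2-SVP with the class's median added, as in eight of ten or more of these steps. On this step itself 16.1 kcal/mol with the median added gives 14.2 kcal/mol, 0.6 kcal/mol from the 14.8 kcal/mol at ωB97M-V/def2-TZVP: within that allowance; taken as it is, the barrier at B3LYP-D3(BJ)/def2-SVP misses that at ωB97M-V/def2-TZVP by 1.3 kcal/mol; this step is itself among the 50 steps counted.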